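`c1ccc(Oc2cc[n:5][c:2]([N:8]=[N+:3]=[N-:4])c2)cc1`

An azide group sits on C2 of a pyridine ring, directly next to the ring nitrogen N5, and a phenoxy group stands para to N5. From C2 the azide chain runs through N8 and N3 to the terminal nitrogen N4. The step as drawn is `c1ccc(Oc2cc[n:5][c:2]([N:8]=[N+:3]=[N-:4])c2)cc1>>c1ccc(Oc2cc[n:5]3[n:4][n:3][n:8][c:2]3c2)cc1`. The step drawn here, read from left to right, is an azide-tetrazole ring closure. The N5-N4 bond forms. The product carries a five-membered ring of four nitrogens and one carbon, fused to the six-membered ring.

From these structures one would expect the barrier to come from bending the azide out of linearity. The forecaster also expected a partial loss of delocalisation in the pyridine ring on the way up. It reasoned that N4 would have to point toward N5. The forecaster assumed that the lowest reactant minimum would be the other rotamer and that this would add to the barrier. The oxygen para to N5 should raise the electron density on that nitrogen and ease the attack. The forecaster reasoned that the fused product would gain a new ring with strong nitrogen-nitrogen bonds. It reasoned that this gain would cost the stable azide group and part of the pyridine stabilisation. These two terms should nearly balance, with the fused form slightly ahead. The phenoxy group should tip the balance further toward the closed form, and the forecaster expected a step that releases energy.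

What follows is electronic energy at ωB97M-V/def2-TZVP on geometries from B3LYP-D3(BJ)/def2-SVP in the gas phase wherever nothing else is named, with each barrier counted from the reactant at its lowest located minimum. The calculation arrives at a barrier in electronic energy above the reactant at its lowest located minimum at ωB97M-V/def2-TZVP//B3LYP-D3(BJ)/def2-SVP in the gas phase that comes to 19.9 kcal/mol. As for the height, the blind forecast of 22.0 kcal/mol for the barrier in electronic energy above the reactant at its lowest located minimum at ωB97M-V/def2-TZVP//B3LYP-D3(BJ)/def2-SVP in the gas phase lies 2.1 kcal/mol over the calculated value.

The next kind of energy brings a barrier in electronic energy with zero-point energy above the reactant at its lowest located minimum at ωB97M-V/def2-TZVP//B3LYP-D3(BJ)/def2-SVP in the gas phase that comes to 19.3 kcal/mol. Enthalpy comes after it, with a barrier in enthalpy above the reactant at its lowest located minimum at ωB97M-V/def2-TZVP//B3LYP-D3(BJ)/def2-SVP in the gas phase that comes to 18.7 kcal/mol. The harmonic treatment yields a barrier in free energy (harmonic, 1 atm) above the reactant at its lowest located minimum at ωB97M-V/def2-TZVP//B3LYP-D3(BJ)/def2-SVP in the gas phase that comes to 20.5 kcal/mol. Treating the low modes after Grimme yields a barrier in free energy (low modes after Grimme, 1 atm) above the reactant at its lowest located minimum at ωB97M-V/def2-TZVP//B3LYP-D3(BJ)/def2-SVP in the gas phase that comes to 20.1 kcal/mol. The standard state of a free energy for a dissolved species is a fixed molar concentration, and it replaces the fixed pressure of a gas. The harmonic form then shows a barrier in free energy (harmonic, 1 M) above the reactant at its lowest located minimum at ωB97M-V/def2-TZVP//B3LYP-D3(BJ)/def2-SVP in the gas phase that comes to 20.5 kcal/mol. The Grimme form shows a barrier in free energy (low modes after Grimme, 1 M) above the reactant at its lowest located minimum at ωB97M-V/def2-TZVP//B3LYP-D3(BJ)/def2-SVP in the gas phase that comes to 20.1 kcal/mol.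

The count can also start elsewhere on the path. That zero yields a barrier in electronic energy above the minimum at the reactant end of the path at ωB97M-V/def2-TZVP//B3LYP-D3(BJ)/def2-SVP in the gas phase that comes to 19.8 kcal/mol.

The path ends at the closed product. The geometry method returns a reaction energy in electronic energy between the minima at the two ends of the path at B3LYP-D3(BJ)/def2-SVP in the gas phase that comes to 1.8 kcal/mol. The single-point method returns a reaction energy in electronic energy between the minima at the two ends of the path at ωB97M-V/def2-TZVP//B3LYP-D3(BJ)/def2-SVP in the gas phase that comes to -3.9 kcal/mol. The two sides show a reaction energy in electronic energy between the separate, relaxed molecules of the two sides at ωB97M-V/def2-TZVP//B3LYP-D3(BJ)/def2-SVP in the gas phase that comes to -3.9 kcal/mol. The blind forecast of -6.0 kcal/mol for the reaction energy in electronic energy between the separate, relaxed molecules of the two sides at ωB97M-V/def2-TZVP//B3LYP-D3(BJ)/def2-SVP in the gas phase lies 2.1 kcal/mol under the calculated value.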